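`C=C/[CH:5]=[N+:3](/C)[O-:6].N#CC[C:2]#[CH:4]>>C=C[C@H:5]1[N:3](C)[O:6][C:2](CC#N)=[CH:4]1`

`C=C/[CH:5]=[N+:3](/C)[O-:6].FC(F)[C:2]#[CH:4]>>C=C[C@@H:5]1[N:3](C)[O:6][C:2](C(F)F)=[CH:4]1`

Each of the two reactions drawn here, read from left to right, is a 1,3-dipolar cycloaddition of a nitrone to an alkyne.

One change separates the two structures: the group on C2 of the alkyne, a cyanomethyl group in the cyanomethyl member and a difluoromethyl group in the difluoromethyl member. Everything else is shared. The products are drawn with opposite handedness at C5, but the hand is arbitrary: each reaction gives both mirror images of its product. The nitrone is the same molecule in each: C5 carries a hydrogen and a vinyl group and is double-bonded to N3, N3 carries a methyl group and the formal positive charge, and O6 on N3 carries the formal negative charge. Each alkyne is terminal: C4 carries a hydrogen and is triple-bonded to C2. In both reactions two bonds form, C5-C4 and O6-C2. No bond breaks outright as drawn; C5-N3 is double in the nitrone and single in the product, and C4-C2 is triple in the alkyne and double in the product. So the varied group stands directly on a reacting atom: C2 is the alkyne carbon that takes the new bond to O6. Each product is a neutral five-membered ring of C5, N3, O6, C2 and C4, with the vinyl group on C5, the methyl group on N3 and the varied group on C2 as its substituents.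

Every barrier below is an electronic energy in the gas phase; either member's barrier starts from the separated molecules; no lower barrier is named where the two lie within 1.0 kcal/mol; the energies at both levels rest on the geometries optimised at B3LYP-D3(BJ)/def2-SVP.

The cyanomethyl member comes to a barrier of 15.3 kcal/mol at B3LYP/def2-SVP, the difluoromethyl member to one of 14.0 kcal/mol, a gap of 1.3 kcal/mol with the difluoromethyl member as the lower.

At B3LYP-D3(BJ)/def2-SVP one finds a barrier of 7.8 kcal/mol for the cyanomethyl member and of 7.1 kcal/mol for the difluoromethyl member; the gap, 0.7 kcal/mol, is too close to call.

Set against B3LYP/def2-SVP, B3LYP-D3(BJ)/def2-SVP moves the cyanomethyl member's barrier by -7.5 kcal/mol and the difluoromethyl member's by -6.9 kcal/mol; with its sign, as the difluoromethyl member's barrier less the cyanomethyl member's, the gap reads -1.3 kcal/mol and then -0.7 kcal/mol: a move of 0.6 kcal/mol.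

Over 266 counted pairs, made of 274 reactions of this class, a gap moves by 0.6 kcal/mol in the median where a barrier moves by 7.4 kcal/mol (sizes alone), and by 1.1 kcal/mol or less in eight pairs of ten; the order that is called at B3LYP/def2-SVP, in 181 pairs, stands at B3LYP-D3(BJ)/def2-SVP in 157, is turned round in 2 and is too close to call in 22; this pair is among those counted.

For a further pair of this class, the gap at B3LYP-D3(BJ)/def2-SVP is estimated as the gap at B3LYP/def2-SVP, plus or minus 1.1 kcal/mol in eight cases of ten; against a gap's 0.6 kcal/mol, a barrier's own median move is 7.4 kcal/mol: twice as much or more; these numbers leave aside how near either level comes to the truth.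

Here the gap moves by 0.6 kcal/mol, which is within the allowance of 1.1 kcal/mol; the pair's order, called at B3LYP/def2-SVP, comes too close to call at B3LYP-D3(BJ)/def2-SVP.

How often such an estimate holds was counted on some computed cases of the class; for further cases it may hold less often.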